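Look at the reactant, `[H]/[N:1]=[N:2]/[NH:7][C:6](=C)C`, and see what sits around the reacting atoms. C6 is the inner carbon of an isopropenyl group: it carries a methyl group, a double bond to a methylene end, and a single bond to N7. N7 bears one hydrogen and is joined to N2. N2 is double-bonded to N1, the end nitrogen with its own hydrogen. That gives you a chain of three nitrogens with the carbon group at one end.

Now the product, `[H]/[N:1]=[N+:2](/[NH-:7])[C:6](=C)C`. Where is the carbon group? It sits on N2, the middle nitrogen, which is drawn with a positive formal charge, while N7 is drawn with a negative one and keeps its hydrogen. What has to happen in between? C6-N2 forms and N7-C6 breaks, all in the same step: the isopropenyl group moves from one nitrogen to its neighbour. With labels the step is `[H]/[N:1]=[N:2]/[NH:7][C:6](=C)C>>[H]/[N:1]=[N+:2](\[C:6](=C)C)[NH-:7]`.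

The saddle point and the minima on both sides were optimised at B3LYP-D3(BJ)/def2-SVP, and the other levels are single points on those geometries. Two questions are open. How high is the barrier of this shift? And how does the number differ when you change the level?

A convention comes before any energy: unless something else is named, an energy here is an electronic energy at B3LYP-D3(BJ)/def2-SVP in the gas phase, and a barrier is counted from the minimum at the reactant end of the path.

Take the dispersion term to start with: at B3LYP-D3(BJ)/def2-SVP, in electronic energy, the D3(BJ) dispersion term moves the barrier, counted from the minimum at the reactant end of the path, by 0.1 kcal/mol, which counts as about the same. What about the other level, with its own basis set? There, in electronic energy in the gas phase, the change from B3LYP-D3(BJ)/def2-SVP to M06-2X/def2-TZVP//B3LYP-D3(BJ)/def2-SVP moves the barrier, counted from the minimum at the reactant end of the path, by 0.2 kcal/mol, which counts as about the same.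

Now you can take the barriers themselves: with the saddle point and the minima on both sides kept as optimised at B3LYP-D3(BJ)/def2-SVP, the barrier in electronic energy above the minimum at the reactant end of the path in the gas phase comes to 72.5 kcal/mol at B3LYP-D3(BJ)/def2-SVP, 72.6 kcal/mol at B3LYP/def2-SVP and 72.7 kcal/mol at M06-2X/def2-TZVP.

That leaves the two ends of the path. At the geometry's own level the calculation finds a reaction energy in electronic energy between the minima at the two ends of the path at B3LYP-D3(BJ)/def2-SVP in the gas phase that comes to 24.1 kcal/mol. With the dispersion term left out you get a reaction energy in electronic energy between the minima at the two ends of the path at B3LYP/def2-SVP//B3LYP-D3(BJ)/def2-SVP in the gas phase that comes to 25.0 kcal/mol. The remaining level yields a reaction energy in electronic energy between the minima at the two ends of the path at M06-2X/def2-TZVP//B3LYP-D3(BJ)/def2-SVP in the gas phase that comes to 24.1 kcal/mol.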